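`C[N+:8](C)([CH2:4][C:3](CC#N)=[CH2:9])[O-:2]>>C[N:8](C)[O:2][CH2:9][C:3](CC#N)=[CH2:4]`

`CCC(=O)[C:3](=[CH2:9])[CH2:4][N+:8](C)(C)[O-:2]>>CCC(=O)[C:3]([CH2:9][O:2][N:8](C)C)=[CH2:4]`

The two reactions drawn here belong to one class: read from left to right, each is a [2,3]-Meisenheimer rearrangement of an allylic amine oxide.

One group separates the two starting materials: the group on C3, which is a cyanomethyl group in the cyanomethyl member and a propanoyl group in the propanoyl member. The rest of the drawing is identical. Each reactant is an amine oxide. N8 carries the positive charge and four substituents: two methyl groups, the negatively charged oxygen O2 and the allylic carbon C4. C4 is bonded to C3, and C3 is double-bonded to the methylene end C9.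

In both reactions, C9-O2 forms and C4-N8 breaks. C3-C4 rises to a double bond, and C9-C3 drops to a single bond.

The changed group therefore sits on the middle carbon of the allyl unit. C3 is in neither the bond that forms nor the bond that breaks, but it stands next to both C4 and C9. In the cyanomethyl member, a methylene links C3 to the cyano group. In the propanoyl member, the carbonyl carbon is bonded directly to C3.

Each product is a neutral molecule in which a dimethylamino nitrogen, N8, is bonded to O2, O2 is bonded to C9, and C3 carries the changed group and the new methylene end, C4.

Every barrier below is computed at B3LYP-D3(BJ)/def2-SVP in the gas phase; one set of geometries, from B3LYP-D3(BJ)/def2-SVP, serves both kinds of energy, and the harmonic frequencies come from there too; both members' barriers are counted from the reactant at its lowest located minimum; no lower barrier is named where the two lie within 1.0 kcal/mol; the free energies are for 298.15 K, each molecule taken as an ideal gas at 1 atm.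

The cyanomethyl member's barrier stands at 14.8 kcal/mol and the propanoyl member's at 10.0 kcal/mol in electronic energy; the propanoyl member's is the lower by 4.8 kcal/mol.

In free energy the calculation gives 13.1 kcal/mol for the cyanomethyl member and 9.6 kcal/mol for the propanoyl member; between the two lies a gap of 3.5 kcal/mol, the propanoyl member being the lower.

Going from electronic energy to free energy, the barrier of the cyanomethyl member moves by -1.7 kcal/mol, that of the propanoyl member by -0.4 kcal/mol; the gap between the two, counted as the propanoyl member's barrier less the cyanomethyl member's, changes from -4.8 kcal/mol to -3.5 kcal/mol, by 1.3 kcal/mol.

Over 196 counted pairs, made of 103 reactions of this class, a gap moves by 0.6 kcal/mol in the median where a barrier moves by 1.2 kcal/mol (sizes alone), and by 1.0 kcal/mol or less in eight pairs of ten; the order that is called in electronic energy, in 110 pairs, stands in free energy in 94, is turned round in none and is too close to call in 16; this pair is among those counted.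

If a further pair of this class is in question, carry the gap over from electronic energy to free energy unchanged and allow 1.0 kcal/mol, which covers eight cases of ten; a single barrier is another matter: its median move, 1.2 kcal/mol, is at least twice the gap's, 0.6 kcal/mol; these numbers are on the change of the kind of energy alone, not on how true the harmonic treatment is.

For this pair the gap's move is 1.3 kcal/mol: beyond the 1.0 kcal/mol that covers eight cases of ten; the propanoyl member has the lower barrier in electronic energy and in free energy alike: the order holds.

How often such an estimate holds was counted on some computed cases of the class; for further cases it may hold less often.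

Outside that comparison, on the same geometries, the more reliable ωB97M-V/def2-TZVP gives electronic barriers of 24.2 kcal/mol for the cyanomethyl member and 17.3 kcal/mol for the propanoyl member.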